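`NC(=O)[CH:2]=[CH2:6].Fc1ccc([C:9](=[O:5])[O:1][OH:10])cc1>>NC(=O)[C@H:2]1[CH2:6][O:10]1.Fc1ccc([C:9]([OH:5])=[O:1])cc1`

`[CH2:6]=[CH2:2].Fc1ccc([C:9](=[O:5])[O:1][OH:10])cc1>>[CH2:6]1[CH2:2][O:10]1.Fc1ccc([C:9]([OH:5])=[O:1])cc1`

The two reactions drawn here belong to one class: read from left to right, each is an epoxidation of an alkene by a peracid (the Prilezhaev reaction).

The single change between the two structures stands on C2: the carbamoyl member carries a carbamoyl group there, the hydrogen member a hydrogen atom. The alkene of the carbamoyl member is acrylamide, in which C2 is bonded to the carbonyl carbon of the group, and that carbon also bears an amino group. The alkene of the hydrogen member is ethene. In both members C6 is a methylene end of the double bond C6-C2. The oxidant is the same molecule in both: a perbenzoic acid with a fluorine on the ring, para to the carbon that bears C9. C9 carries the carbonyl oxygen O5 and the peroxy oxygen O1, which is bonded to O10, and O10 bears H10.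

Three bonds form in each reaction: C6-O10, C2-O10 and H10-O5. Two break: O10-H10 and O10-O1. C6-C2 drops to a single bond, O1-C9 rises to a double bond and C9-O5 drops to a single bond. The varied group therefore sits on a reacting atom, C2, which gains a bond to O10. One product is an epoxide, a three-membered ring of two carbons and one oxygen, which bears the carbamoyl group in the carbamoyl member and has no substituent in the hydrogen member. The other product, the same in both, is para-fluorobenzoic acid, with the former H10 on O5.

One set of geometries, from B3LYP-D3(BJ)/def2-SVP, serves both kinds of energy, and the harmonic frequencies come from there too; the level and the medium stay the same throughout: B3LYP-D3(BJ)/def2-SVP, in the gas phase; the two barriers have the same kind of zero: the separated molecules; at 1.0 kcal/mol or less a gap counts as too close to call; a zero-point-corrected energy holds the electronic energy and the zero-point energy of the harmonic vibrations.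

The carbamoyl member's barrier stands at 13.1 kcal/mol and the hydrogen member's at 14.9 kcal/mol in electronic energy: the carbamoyl member has the lower barrier, by 1.8 kcal/mol.

In the zero-point-corrected energy the barrier is 13.1 kcal/mol for the carbamoyl member and 15.2 kcal/mol for the hydrogen member; the gap is 2.1 kcal/mol, and the lower barrier is the carbamoyl member's.

Going from electronic energy to the zero-point-corrected energy, the barrier of the carbamoyl member moves by 0.0 kcal/mol, that of the hydrogen member by +0.3 kcal/mol; with its sign, as the hydrogen member's barrier less the carbamoyl member's, the gap reads +1.8 kcal/mol and then +2.1 kcal/mol: a move of 0.3 kcal/mol.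

Among 551 counted pairs that 404 reactions of the class form, the median size of a barrier's move is 0.2 kcal/mol, that of a gap's move 0.1 kcal/mol; 0.3 kcal/mol or less is the move of eight gaps in ten; where the gap is called in electronic energy, in 390 pairs, the order holds in the zero-point-corrected energy in 380, turns in none and is too close to call in 10; this pair is one of those counted.

As for a further pair of this class, what the gap is in electronic energy serves as the estimate in the zero-point-corrected energy, and eight of ten stay within 0.3 kcal/mol of that; against a gap's 0.1 kcal/mol, a barrier's own median move is 0.2 kcal/mol: twice as much or more; none of these numbers says how accurate the harmonic treatment is.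

The gap of this pair moves by 0.3 kcal/mol, which lies within the 0.3 kcal/mol that covers eight cases of ten; and the order stands: the lower barrier is the carbamoyl member's in electronic energy and in the zero-point-corrected energy.

How often such an estimate holds was counted on some computed cases of the class; for further cases it may hold less often.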